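Begin at the reactant end of the path, before any bond has started to change. Take the whole step with its atoms labelled: `O=[N+]([O-])c1ccc([C:5]2=[CH:4][C@@H:3]3[C:7](=O)[O:2][C@H:9]2[CH:8]=[CH:1]3)cc1>>O=[C:7]=[O:2].O=[N+]([O-])c1ccc(-[c:5]2[cH:9][cH:8][cH:1][cH:3][cH:4]2)cc1`. As drawn, from left to right, this step is a retro-Diels-Alder loss of carbon dioxide from the bicyclic adduct of a 2-pyrone and an alkyne.

What do you see on the left? Two bridgehead atoms, C3 and C9, each carrying one hydrogen, and three bridges joining them. One bridge is C4 and C5, linked by a double bond. The second is C1 and C8, also linked by a double bond. The third is the ester group: C7 with its carbonyl oxygen, and the ring oxygen O2. C3 is bonded to the carbonyl carbon C7, and C9 is bonded to O2.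

What sits on these atoms? C5 carries a phenyl ring with a nitro group at its para position, and C5 is bonded directly to the bridgehead C9. You reach the other bridgehead, C3, from C5 through C4. C4 carries one hydrogen, and so do C1 and C8. The aryl group therefore stands next to the oxygen end of the ester bridge, with one atom more between it and the carbonyl end.

Which bonds have to go? Two, and they are the two that tie the ester bridge to the rest: C3-C7 breaks and C9-O2 breaks. No bond is drawn forming between atoms that were apart.

What becomes of the fragments? C7 and O2 leave as carbon dioxide, and O2-C7 rises to a double bond. The other six atoms, C3, C4, C5, C9, C8 and C1, already form a six-membered ring in the reactant, and they stay in that ring. On the right it is a benzene ring, still joined through C5 to the nitro-bearing ring, so the product is a biphenyl. Count the hydrogens and you find that C3, C4, C1, C8 and C9 each keep theirs. C3-C1, C3-C4, C8-C9 and C9-C5, drawn single on the left, gain double-bond character. C1-C8 and C4-C5, drawn double on the left, end as bonds of the benzene ring.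

A bond's progress is the share made of its change in Wiberg bond order from end to end of the path; the energies, electronic, in the gas phase, at B3LYP-D3(BJ)/def2-SVP, count from the minimum at the reactant end of the path. This step's barrier is 14.9 kcal/mol and its reaction energy -53.9 kcal/mol. The saddle point has C3-C7 at 1.76 Å (bond order 0.63) and C9-O2 at 1.91 Å (bond order 0.46). The 372 steps of its class, computed alike, have a median of 39% for how far the two breaking bonds have come at the saddle point, and eight of ten lie between 36% and 41%; here it is 39% on the mean: this step lies inside that span. Cut in two at their median reaction energy, -53.4 kcal/mol, these steps stand so: the more downhill half has its saddle points at a median of 39%, the other half at 39%: within a point of each other: in this class the two halves do not part; this step is of the more downhill half. Its class beside two others computed alike, in the order of their median reaction energies; each gives that median and the median of how far the bonds have come at the saddle points: this step's class, 372 steps: -53.4 kcal/mol, 39%; a hetero-Diels-Alder reaction of a diene with a heterodienophile, 617 steps: -15.4 kcal/mol, 43%; a loss of dihydrogen from a cyclohexa-1,4-diene to an arene, 113 steps: -2.4 kcal/mol, 48%. Over the steps of this step's class the bond in C3-C7's place is the further along at the saddle point in 0 of every 100, the one in C9-O2's place in 83; in 17 the two are level or no call can be made; in this step C9-O2 is the further along. In this step's class the bonds have come within 3 points of the class's median in eight of ten or more of the steps: so much to allow for on a next step of the class.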